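What do the drawn structures show before any energy is asked for? In the diene `CO[C:1]1=[CH:7]C[CH:8]=[CH:5]1` a methoxy group sits on C1, which is double-bonded to C7 and single-bonded to C5; C5 is double-bonded to C8, and a methylene group joins C7 and C8 to close a five-membered ring. In the aldehyde `[O:6]=[CH:4]C(F)(F)F` the trifluoromethyl group sits on C4, the carbon of the carbonyl group, and O6 is the carbonyl oxygen.

The product `CO[C:1]1=[CH:5][C@@H:8]2C[C@H:7]1[C@H:4](C(F)(F)F)[O:6]2` tells which bonds must change. C7-C4 forms and C8-O6 forms. C7-C1 drops to a single bond, C5-C8 drops to a single bond, C4-O6 drops to a single bond, and C1-C5 rises to a double bond. At the saddle point the reacting atoms form a ring of six atoms, and its shape is endo.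

The saddle point and the minima on both sides were optimised at B3LYP-D3(BJ)/def2-SVP; the other levels are single points on those geometries. A sceptic now has to know what a quoted barrier refers to. The convention has to be settled at this point: what follows is electronic energy at B3LYP-D3(BJ)/def2-SVP in the gas phase wherever nothing else is named, with each barrier counted from the separated molecules.

How much does the barrier depend on the level named beside it? Keeping the basis set and changing the rest comes up as the opening comparison: set against B3LYP-D3(BJ)/def2-SVP, ωB97X-D/def2-SVP//B3LYP-D3(BJ)/def2-SVP raises the barrier, counted from the separated molecules, by 2.7 kcal/mol, both in electronic energy in the gas phase. What does the triple-zeta single point do? Here, set against B3LYP-D3(BJ)/def2-SVP, ωB97X-D/def2-TZVP//B3LYP-D3(BJ)/def2-SVP raises the barrier, counted from the separated molecules, by 7.5 kcal/mol, both in electronic energy in the gas phase.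

And how high is the barrier itself at each level? In the same order of levels, on the geometries optimised at B3LYP-D3(BJ)/def2-SVP, the saddle point's and those of the minima on both sides, the barrier in electronic energy above the separated molecules in the gas phase comes to 1.2 kcal/mol at B3LYP-D3(BJ)/def2-SVP, 3.9 kcal/mol at ωB97X-D/def2-SVP and 8.6 kcal/mol at ωB97X-D/def2-TZVP.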